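Two new bonds have to be made in `COC(=O)[N-:4]/[N+:9](C)=[N:6]/C.C1[CH:2]=[CH:8]1>>COC(=O)[N:4]1[N:9](C)[N:6](C)[C@H:2]2C[C@@H:8]12`, N6-C2 and N4-C8, and no pair of atoms joined on the left is parted on the right. The step drawn here, read from left to right, is a 1,3-dipolar cycloaddition of an azimine to an alkene. The azimine, `C/[N:6]=[N+:9](\C)[N-:4]C(=O)OC`, is an open chain of three nitrogen atoms. Its end atom N4 carries the formal negative charge and a methoxycarbonyl group; the middle atom N9 carries the formal positive charge and a methyl group; the other end atom N6 carries a methyl group and is double-bonded to N9. The alkene, `[CH:8]1=[CH:2]C1`, is cyclopropene: a three-membered ring in which C2 and C8 are joined by a double bond, each bears one hydrogen, and the third ring atom is a methylene group. The product, `COC(=O)[N:4]1[C@@H:8]2C[C@@H:2]2[N:6](C)[N:9]1C`, is a single bicyclic molecule with no formal charges. N6-N9 drops to a single bond, and C2-C8 drops to a single bond. A five-membered ring of N4, N9, N6, C2 and C8 shares C2-C8 with the three-membered ring, now a cyclopropane. C2 and C8 are drawn as stereocentres in the product. The comparison is of electronic energies in the gas phase; a reaction energy is the difference between the separate, relaxed molecules of the two sides; the geometries come from B3LYP-D3(BJ)/def2-SVP and stay the same at both levels. This step's reaction energy reads -69.0 kcal/mol at B3LYP-D3(BJ)/def2-SVP and -60.0 kcal/mol at B3LYP-D3(BJ)/def2-TZVP; that is a shift of +9.0 kcal/mol. Over 232 counted steps of this class, the same change of level shifts the reaction energy by +10.0 kcal/mol in the median, by +8.5 kcal/mol to +11.5 kcal/mol in eight of ten; this step, one of those counted, lies inside that span. As to a further step of the class, the estimate of the reaction energy at B3LYP-D3(BJ)/def2-TZVP is the value at B3LYP-D3(BJ)/def2-SVP plus 10.0 kcal/mol, usually to within 1.5 kcal/mol, that span's farthest reach from its median; the margin is on the shift between the two levels alone, not on how accurate either level is. For this step the rule yields -69.0 kcal/mol plus 10.0 kcal/mol, that is -59.0 kcal/mol, against -60.0 kcal/mol at B3LYP-D3(BJ)/def2-TZVP, a gap of 1.0 kcal/mol, inside the margin.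

How often such an estimate holds was counted on some computed cases of the class; for further cases it may hold less often.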